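`C=[C:2](C)[C:9](=O)[O:5][C:7](C)=O`

The forecaster thought first of a ring of four atoms, C2, C9, O5 and C7, on seeing the reactant `C=[C:2](C)[C:9](=O)[O:5][C:7](C)=O` beside the products `C=[C:2](C)[C:7](C)=O` and `O=[C:9]=[O:5]`. As drawn, C9 is the carbonyl carbon that joins the alkene carbon C2 to the bridging oxygen O5. C7 is the carbonyl carbon of the acetyl group on the other side of O5. Between the reactant and the products C7-C2 forms, C9-C2 breaks and C7-O5 breaks. In the products C9 and O5 belong to carbon dioxide, and the acetyl group stands on C2.

The forecaster reasoned that an extrusion through four centres would be electronically unfavourable. It reasoned that a strong bond between two trigonal carbons has to be given up, and that no hydrogen transfer would be at hand to ease this. The barrier was therefore expected to be high. Two further points were weighed. The forecaster thought that C7 could accept electron density and take on acylium character as O5 leaves, which should bring the barrier down somewhat. The forecaster judged that anionic character developing at C2 would be poorly stabilised.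

For the geometry, the forecaster pictured an arrangement like an ion pair of an acylium ion and a carboxylate, so C7-O5 was expected to be substantially broken at the transition state. The forecaster expected C9-C2 to be considerably stretched as well. The forecaster assumed that the energy of reaction would push the transition state strongly to neither side. Both breaking bonds should then be stretched to a like extent while C7-C2 would still be long, and the forecaster concluded that the transition state would be central.

Bond orders (Wiberg, IAO basis) and IAO charges are ours, at B3LYP-D3(BJ)/def2-SVP on the geometries of the RGD1 data set. The saddle point and the energies are that set's own: electronic energies at B3LYP-D3/TZVP in the gas phase, each side as the set optimised it, each molecule on its own. The set assigned the saddle point to this reaction with a trained classifier, and it reports no path followed from it at a DFT level.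

The geometry of the saddle point comes first, beginning with the acyl-oxygen bond. The optimised structure has C7-O5 at 2.01 Å at the transition state. On that distance, the forecast of 2.00 Å for C7-O5 is 0.01 Å shorter than the calculated value and counts as a hit. The bond between the carboxyl carbon and the alkene carbon is the other one that breaks, and the ring shows C9-C2 at 1.72 Å. The forecast of 1.95 Å for C9-C2 is 0.23 Å longer than the calculated value. The new carbon-carbon contact completes the ring: C7-C2 at the transition state, 1.91 Å, is longer than C9-C2, 1.72 Å.

The bond orders describe the same picture in another measure. For the two breaking bonds, the bond order of C7-O5 at the transition state, 0.26, is smaller than that of C9-C2, 0.62. The bond that remains inside carbon dioxide appears as C9-O5 with a bond order of 1.45 at the transition state. Expressed as shares of each bond's change between reactant and products, C7-O5 has made 74% of its change in bond order, and C9-C2 has made 37% of its change in bond order. The two breaking bonds are thus stretched less evenly than the forecaster expected, with C7-O5 further along than C9-C2. For the forming bond, C7-C2 has made 45% of its change in bond order. Over the whole set, the three forming and breaking bonds have made 52% of their change in bond order on average. As to where the saddle point stands between the two sides, the blind forecast that the transition state would be central holds: the transition state is central.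

The energies remain. The calculation finds a reaction energy of -9.5 kcal/mol. The back reaction, in which carbon dioxide is inserted into the enone, faces a reverse barrier of 65.7 kcal/mol above the separate products. In the forward direction the saddle point corresponds to a 56.1 kcal/mol barrier above the reactant. For this height, the blind forecast of 78.0 kcal/mol for the barrier lies 21.9 kcal/mol over the calculated value.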